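`F[c:7]1nc[cH:9][n:3][n:1]1.CCC(=O)C(C)(C)[C:4]#[CH:2]`

Fluorine sits directly on C7 of the triazine `F[c:7]1nc[cH:9][n:3][n:1]1`, and C7 is bonded to N1 and to the unlabelled ring nitrogen. C9, the other reacting carbon of this ring, carries a hydrogen and is bonded to N3 and to an unlabelled ring carbon. N1 and N3 are neighbours in the ring. The alkyne `CCC(=O)C(C)(C)[C:4]#[CH:2]` is a terminal one: C2 carries a hydrogen, and C4 is bonded to a carbon with two methyl groups. That same carbon bears the ketone carbonyl, and an ethyl group stands on the far side of the carbonyl. The reaction as drawn is `F[c:7]1nc[cH:9][n:3][n:1]1.CCC(=O)C(C)(C)[C:4]#[CH:2]>>CCC(=O)C(C)(C)[c:4]1[cH:9]cn[c:7](F)[cH:2]1.[N:3]#[N:1]`.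

As drawn, from left to right, this step is a Diels-Alder reaction of a triazine or pyridazine with an alkyne in which dinitrogen leaves in the same kinetic step. From the saddle point the path followed at this level leads down to the aromatic ring and dinitrogen and passes the bicyclic adduct's geometry without stopping at a minimum.

Pairing the ends of the alkyne with the ring carbons is the whole job on the carbon side: C7-C2 forms, and C9-C4 forms. On the nitrogen side, C7-N1 breaks and N3-C9 breaks. N1 and N3 leave the ring as `[N:3]#[N:1]`, with N1-N3 as its triple bond. What is new in `CCC(=O)C(C)(C)[c:4]1[cH:9]cn[c:7](F)[cH:2]1` is a six-membered pyridine ring, in which the two alkyne carbons now stand between C7 and C9 and C2-C4 is a ring bond. C7 now bears fluorine and C2, C2 bears its hydrogen, and C4 bears the side chain with the two methyl groups and the ketone.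

On geometries from B3LYP-D3(BJ)/def2-SVP throughout: electronic energies in the gas phase, with barriers from the separated molecules. +4.5 kcal/mol: by so much this step's barrier moves from B3LYP-D3(BJ)/def2-SVP, 16.8 kcal/mol, to B3LYP-D3(BJ)/def2-TZVP, 21.3 kcal/mol. Its class, 296 steps computed alike, has a median of +3.5 kcal/mol for that change, with eight of ten from +2.7 kcal/mol to +5.0 kcal/mol: this step lies inside that span. Take what B3LYP-D3(BJ)/def2-SVP gives for the barrier of a next step computed alike, add the class's median, and the result estimates the B3LYP-D3(BJ)/def2-TZVP barrier within an allowance of 1.5 kcal/mol: eight of ten or more of the steps counted came within the allowance. With no median added, this step's two barriers, 16.8 kcal/mol and 21.3 kcal/mol, are 4.5 kcal/mol apart; once the median is added the distance is 1.0 kcal/mol (the sum: 20.3 kcal/mol): within the allowance. The 296 steps counted do not include this step.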